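The bonds to be made and broken can be read from the labelled reaction `COC[S:9]C.Clc1ccc([C:5](=[O:6])[O:4][OH:2])cc1>>COC[S@@:9](C)=[O:2].Clc1ccc([C:5]([OH:6])=[O:4])cc1`. S9-O2 and H2-O6 are the two new bonds, and O2-H2 and O2-O4 are the two that break. O4-C5 rises to a double bond and C5-O6 drops to a single bond, and all six changes belong to the same step. On the left stands a neutral thioether: S9 carries a methyl group and a methoxymethyl group, and both carbon substituents stay on it. The ether oxygen of the methoxymethyl group bears no label, and none of its bonds changes. The partner is a peroxy acid, with C5 attached to a benzene ring that has a chlorine at the para position. Its chain runs C5, O4, O2, H2, and O6 is the carbonyl oxygen on C5. O2-O4 is the sole oxygen-oxygen bond in the reaction. Tracking the atoms gives the course of the step. O2 starts with two single bonds, one to H2 and one to O4, and ends bonded to S9 alone, drawn as a double bond in the sulfoxide. S9 goes from two substituents to three, and the drawn product has a defined configuration at that sulfur. H2 ends on O6. The two oxygens on C5 exchange roles: O4, a single-bonded peroxide oxygen in the reactant, becomes the carbonyl oxygen of the carboxylic acid, and O6, the carbonyl oxygen of the reactant, becomes its hydroxyl oxygen. The chlorophenyl ring keeps all its bonds, and both reactants and both products are neutral as drawn. The step therefore carries one oxygen atom from the acid to sulfur and one hydrogen from O2 to O6 within the acid. Each number in a solvent rests on single points at the gas-phase geometries, in electronic energy at B3LYP-D3(BJ)/def2-SVP, and is set against the gas phase; the barrier is counted from the complex of the two partners; up to 0.5 kcal/mol counts as about the same. In the calculation this passage of O2 to S9 has a barrier of 14.5 kcal/mol in the gas phase. In the conductor-like model acetonitrile lowers the barrier by 4.2 kcal/mol and toluene lowers it by 2.2 kcal/mol. In SMD acetonitrile lowers the barrier by 3.2 kcal/mol and toluene lowers it by 1.5 kcal/mol. Between the conductor-like model and SMD the barrier differs most for acetonitrile: by 1.0 kcal/mol, SMD's being the higher. The charges are IAO charges. The named atoms are S9 of the thioether and O2, H2, O4, C5 and O6 of the peroxy acid group; at them S9-O2 and H2-O6 form, O2-H2 and O2-O4 break, O4-C5 rises to a double bond and C5-O6 drops to a single bond. The named atoms bear 0.60 e more charge, whatever its sign, at the transition state than at the reactant end of the path. Of every 100 steps computed alike whose named atoms bear over 0.10 e more charge, signs aside, at the transition state, acetonitrile in the conductor-like model lowers the barrier in 62, leaves it about the same in 21 and raises it in 17: this step is one of the 62 with the lower barrier; in SMD acetonitrile lowers this step's barrier.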